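What is the barrier of the step below, and how does its value change with the kind of energy, the level of theory and the medium?

The reaction as drawn is `O=[N+]([O-])c1ccc([C:4]#[N+:1][O-:9])cc1.C[C:3]#[C:5]Br>>C[c:3]1[o:9][n:1][c:4](-c2ccc([N+](=O)[O-])cc2)[c:5]1Br`. In the left-hand molecule, C4 carries a benzene ring with a nitro group para to it. C4 is triple-bonded to N1, and N1 bears O9, with a formal positive charge on N1 and a formal negative charge on O9. In the alkyne, C3 carries a methyl group and C5 carries a bromine atom. Two bonds form, C4-C5 and O9-C3, and they close a five-membered ring of C3, O9, N1, C4 and C5.

The step drawn here, read from left to right, is a 1,3-dipolar cycloaddition of a nitrile oxide to an alkyne.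

How high does the saddle point stand above the separated molecules? How far does that value move from one kind of energy to the next? What do other levels give on the same geometries, and what does a solvent continuum change? Where does the step end?

The setting, unless another is named: electronic energy, ωB97M-V/def2-TZVP//B3LYP-D3(BJ)/def2-SVP, the gas phase, with a barrier measured from the separated molecules. The starting value is a 15.5 kcal/mol barrier in electronic energy above the separated molecules at ωB97M-V/def2-TZVP//B3LYP-D3(BJ)/def2-SVP in the gas phase.

The first correction brings a 15.9 kcal/mol barrier in electronic energy with zero-point energy above the separated molecules at ωB97M-V/def2-TZVP//B3LYP-D3(BJ)/def2-SVP in the gas phase. The same comparison on the geometry's own level runs as follows: at B3LYP-D3(BJ)/def2-SVP in the gas phase, electronic energy with zero-point energy in place of electronic energy moves the barrier, counted from the separated molecules, by 0.4 kcal/mol: the two values count as about the same.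

The enthalpy of activation is the heat content of the saddle point minus that of the separated molecules, with zero-point and thermal energy included. The step has a 15.7 kcal/mol barrier in enthalpy above the separated molecules at ωB97M-V/def2-TZVP//B3LYP-D3(BJ)/def2-SVP in the gas phase. Beside it stands a second comparison: at B3LYP-D3(BJ)/def2-SVP in the gas phase, enthalpy in place of electronic energy moves the barrier, counted from the separated molecules, by 0.2 kcal/mol: the two values count as about the same.

Free energy is the next kind, and the calculation places the step at a 27.0 kcal/mol barrier in free energy (harmonic, 1 atm) above the separated molecules at ωB97M-V/def2-TZVP//B3LYP-D3(BJ)/def2-SVP in the gas phase. At B3LYP-D3(BJ)/def2-SVP in the gas phase, free energy (harmonic, 1 atm) in place of electronic energy raises the barrier, counted from the separated molecules, by 11.5 kcal/mol. The treatment of the low modes brings a 28.0 kcal/mol barrier in free energy (low modes after Grimme, 1 atm) above the separated molecules at ωB97M-V/def2-TZVP//B3LYP-D3(BJ)/def2-SVP in the gas phase. At B3LYP-D3(BJ)/def2-SVP in the gas phase, free energy (low modes after Grimme, 1 atm) in place of electronic energy raises the barrier, counted from the separated molecules, by 12.5 kcal/mol.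

The standard state remains. The harmonic treatment then gives a 25.1 kcal/mol barrier in free energy (harmonic, 1 M) above the separated molecules at ωB97M-V/def2-TZVP//B3LYP-D3(BJ)/def2-SVP in the gas phase, and the low-mode treatment gives a 26.1 kcal/mol barrier in free energy (low modes after Grimme, 1 M) above the separated molecules at ωB97M-V/def2-TZVP//B3LYP-D3(BJ)/def2-SVP in the gas phase. At B3LYP-D3(BJ)/def2-SVP in the gas phase, free energy (harmonic, 1 M) in place of electronic energy raises the barrier, counted from the separated molecules, by 9.6 kcal/mol, and at B3LYP-D3(BJ)/def2-SVP in the gas phase, free energy (low modes after Grimme, 1 M) in place of electronic energy raises the barrier, counted from the separated molecules, by 10.6 kcal/mol.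

Now the geometries stay fixed and the method changes: level after level on the same structures (the saddle point and the minima on both sides, from B3LYP-D3(BJ)/def2-SVP), the barrier in electronic energy above the separated molecules in the gas phase reads 11.7 kcal/mol at B3LYP-D3(BJ)/def2-SVP, 9.7 kcal/mol at B3LYP-D3(BJ)/6-31G(d), 19.3 kcal/mol at M06-2X/def2-TZVP and 15.5 kcal/mol at ωB97M-V/def2-TZVP. Two comparisons run against the level of the geometry itself. With B3LYP-D3(BJ)/def2-SVP as the reference, B3LYP-D3(BJ)/6-31G(d)//B3LYP-D3(BJ)/def2-SVP gives a barrier, counted from the separated molecules, that is 2.0 kcal/mol lower, in electronic energy in the gas phase. In the same way, with B3LYP-D3(BJ)/def2-SVP as the reference, M06-2X/def2-TZVP//B3LYP-D3(BJ)/def2-SVP gives a barrier, counted from the separated molecules, that is 7.6 kcal/mol higher, in electronic energy in the gas phase.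

Solvent continuum models come last. At B3LYP-D3(BJ)/def2-SVP, in electronic energy, a conductor-like polarizable continuum model of acetonitrile in place of the gas phase raises the barrier, counted from the separated molecules, by 2.4 kcal/mol, and at B3LYP-D3(BJ)/def2-SVP, in electronic energy, the SMD (solvation model based on density) continuum model of acetonitrile in place of the gas phase raises the barrier, counted from the separated molecules, by 2.4 kcal/mol. Turning to the second solvent, at B3LYP-D3(BJ)/def2-SVP, in electronic energy, a conductor-like polarizable continuum model of toluene in place of the gas phase raises the barrier, counted from the separated molecules, by 1.3 kcal/mol, and at B3LYP-D3(BJ)/def2-SVP, in electronic energy, the SMD (solvation model based on density) continuum model of toluene in place of the gas phase raises the barrier, counted from the separated molecules, by 2.0 kcal/mol.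

The path leads to the closed ring of `Cc1onc(-c2ccc([N+](=O)[O-])cc2)c1Br`. The step has a reaction energy of -76.2 kcal/mol in electronic energy between the minima at the two ends of the path at B3LYP-D3(BJ)/def2-SVP in the gas phase. The calculation also finds a reaction energy of -82.9 kcal/mol in electronic energy between the minima at the two ends of the path at ωB97M-V/def2-TZVP//B3LYP-D3(BJ)/def2-SVP in the gas phase.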